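`C/[N:9]=[N+:5](\C)[N-:6]C(=O)C(F)(F)F.C[CH:2]=[CH2:8]>>C[N:9]1[N:5](C)[N:6](C(=O)C(F)(F)F)[CH2:8][C@@H:2]1C`

`COC(=O)[N-:6]/[N+:5](C)=[N:9]/C.C[CH:2]=[CH2:8]>>COC(=O)[N:6]1[N:5](C)[N:9](C)[C@@H:2](C)[CH2:8]1`

Each of the two reactions drawn here, read from left to right, is a 1,3-dipolar cycloaddition of an azimine to an alkene.

What stays the same in the trifluoroacetyl member and the methoxycarbonyl member is the alkene and the nitrogen chain. Propene is the partner each time: C2 is the alkene carbon that carries the methyl group, and C8 is the methylene end. The other molecule in each is an azimine, a chain of three nitrogens, N9, N5 and N6, with a methyl group on N9 and another on N5; N5 carries the formal plus charge and N6 the formal minus charge. Two bonds form: N9-C2 and N6-C8. N9-N5 drops to a single bond, C2-C8 drops to a single bond, and no bond breaks outright. The one change between the reactions is the group on N6. In the trifluoroacetyl member N6 carries a carbonyl whose carbon bears a trifluoromethyl group; in the methoxycarbonyl member the carbonyl carbon bears a methoxy group. In both, the carbonyl carbon is bonded straight to N6, an atom that gains a bond in the reaction, and the group stays outside the new ring. Each product is a neutral saturated five-membered ring of N9, N5, N6, C8 and C2, with methyl groups on N9, N5 and C2 and the varied group on N6.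

Both members' barriers are counted from the separated molecules; electronic energy and the gas phase apply to every barrier here; a gap is called only where it is larger than 1.0 kcal/mol; the energies at both levels rest on the geometries optimised at B3LYP-D3(BJ)/def2-SVP.

The barriers at B3LYP-D3(BJ)/def2-SVP are 3.8 kcal/mol for the trifluoroacetyl member and 5.2 kcal/mol for the methoxycarbonyl member, a gap of 1.4 kcal/mol with the trifluoroacetyl member as the lower.

The trifluoroacetyl member's barrier stands at 10.8 kcal/mol and the methoxycarbonyl member's at 12.0 kcal/mol at ωB97M-V/def2-TZVP: the two lie 1.2 kcal/mol apart, and the trifluoroacetyl member has the lower barrier.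

The trifluoroacetyl member's barrier moves by +7.0 kcal/mol from B3LYP-D3(BJ)/def2-SVP to ωB97M-V/def2-TZVP, the methoxycarbonyl member's by +6.8 kcal/mol; the methoxycarbonyl member's barrier less the trifluoroacetyl member's makes a gap of +1.4 kcal/mol before the change and of +1.2 kcal/mol after, a move of 0.2 kcal/mol.

Across 189 counted pairs of 162 reactions in this class, the median size of a barrier's move is 7.7 kcal/mol, that of a gap's move 0.8 kcal/mol; 1.4 kcal/mol or less is the move of eight gaps in ten; among the 117 pairs with a called gap at B3LYP-D3(BJ)/def2-SVP the order is the same at ωB97M-V/def2-TZVP for 91, the other way round for none and too close to call for 26; the count takes in this pair too.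

For a further pair of this class, what the gap is at B3LYP-D3(BJ)/def2-SVP serves as the estimate at ωB97M-V/def2-TZVP, and eight of ten stay within 1.4 kcal/mol of that; against a gap's 0.8 kcal/mol, a barrier's own median move is 7.7 kcal/mol: twice as much or more; how true either level is lies outside these numbers.

Here the gap moves by 0.2 kcal/mol, which is within the allowance of 1.4 kcal/mol; the pair's order holds: the trifluoroacetyl member has the lower barrier at B3LYP-D3(BJ)/def2-SVP and at ωB97M-V/def2-TZVP.

How often such an estimate holds was counted on some computed cases of the class; for further cases it may hold less often.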